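`CO[C:9]1=[CH:5]C[CH:7]=[CH:6]1.FC[CH:4]=[O:2]`

Six reacting atoms, C7, C6, C9, C5, O2 and C4, make up the ring at the saddle point of `CO[C:9]1=[CH:5]C[CH:7]=[CH:6]1.FC[CH:4]=[O:2]>>CO[C:9]1=[CH:6][C@@H:7]2C[C@H:5]1[O:2][C@@H:4]2CF`, and the shape of that saddle point is endo. As drawn, from left to right, this step is a hetero-Diels-Alder reaction of a diene with a heterodienophile.

Read off the drawing, two bonds form: C7-C4 and C5-O2. C4-O2 drops to a single bond. C7-C6 drops to a single bond, and so does C9-C5, while C6-C9 rises to a double bond. The methoxy group stands on C9, C4 carries the fluoromethyl group, and the methylene group between C5 and C7 ends up as a bridge of one carbon.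

A drawing carries no energy, and any energy belongs to some level. The saddle point and the minima on both sides were optimised at B3LYP-D3(BJ)/def2-SVP, and each other level is a single point on those geometries. What has to be known, then? How high is the saddle point at the geometry's own level? What do the other levels give for these same structures? And by how much does each differ from the geometry's own level?

Unless something else is named, an energy here is an electronic energy at B3LYP-D3(BJ)/def2-SVP in the gas phase and a barrier is counted from the separated molecules. The starting figure is a barrier of 14.7 kcal/mol at B3LYP-D3(BJ)/def2-SVP in the gas phase, in electronic energy, above the separated molecules. Keep the basis set and take another functional: what then? This level answers with a barrier of 17.7 kcal/mol at ωB97X-D/def2-SVP//B3LYP-D3(BJ)/def2-SVP in the gas phase, in electronic energy, above the separated molecules. And that same functional on another basis set? Here the saddle point has a barrier of 21.6 kcal/mol at ωB97X-D/def2-TZVP//B3LYP-D3(BJ)/def2-SVP in the gas phase, in electronic energy, above the separated molecules. Two further levels remain to be asked. The next one brings a barrier of 18.7 kcal/mol at M06-2X/6-311+G(d,p)//B3LYP-D3(BJ)/def2-SVP in the gas phase, in electronic energy, above the separated molecules. The series closes with a barrier of 19.6 kcal/mol at ωB97M-V/def2-TZVP//B3LYP-D3(BJ)/def2-SVP in the gas phase, in electronic energy, above the separated molecules.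

A barrier leaves the other end of the path open: how do the two sides of the reaction stand to each other? The geometry's own level gives a reaction energy of -14.0 kcal/mol at B3LYP-D3(BJ)/def2-SVP in the gas phase, in electronic energy, between the separate, relaxed molecules of the two sides. The second level of the series gives a reaction energy of -18.6 kcal/mol at ωB97X-D/def2-SVP//B3LYP-D3(BJ)/def2-SVP in the gas phase, in electronic energy, between the separate, relaxed molecules of the two sides. Its partner on the other basis set has a reaction energy of -12.4 kcal/mol at ωB97X-D/def2-TZVP//B3LYP-D3(BJ)/def2-SVP in the gas phase, in electronic energy, between the separate, relaxed molecules of the two sides. Then comes a reaction energy of -15.7 kcal/mol at M06-2X/6-311+G(d,p)//B3LYP-D3(BJ)/def2-SVP in the gas phase, in electronic energy, between the separate, relaxed molecules of the two sides. The series closes with a reaction energy of -15.3 kcal/mol at ωB97M-V/def2-TZVP//B3LYP-D3(BJ)/def2-SVP in the gas phase, in electronic energy, between the separate, relaxed molecules of the two sides.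

That leaves the last question, the size of each gap in the barrier, taken in the same order. With B3LYP-D3(BJ)/def2-SVP as the reference, ωB97X-D/def2-SVP//B3LYP-D3(BJ)/def2-SVP gives a barrier, counted from the separated molecules, that is 3.0 kcal/mol higher, in electronic energy in the gas phase. On the other basis set, with B3LYP-D3(BJ)/def2-SVP as the reference, ωB97X-D/def2-TZVP//B3LYP-D3(BJ)/def2-SVP gives a barrier, counted from the separated molecules, that is 6.9 kcal/mol higher, in electronic energy in the gas phase. Next, with B3LYP-D3(BJ)/def2-SVP as the reference, M06-2X/6-311+G(d,p)//B3LYP-D3(BJ)/def2-SVP gives a barrier, counted from the separated molecules, that is 4.0 kcal/mol higher, in electronic energy in the gas phase. Finally, with B3LYP-D3(BJ)/def2-SVP as the reference, ωB97M-V/def2-TZVP//B3LYP-D3(BJ)/def2-SVP gives a barrier, counted from the separated molecules, that is 4.9 kcal/mol higher, in electronic energy in the gas phase.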